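Let us start with the bonds to make and to break, and put the step on the board: `CC[C:7]#[N+:4][CH-:3]/[CH:1]=[N:9]/C>>CC[c:7]1[n:4][cH:3][cH:1][n:9]1C`. C7-N9 forms, and that is the one new bond; as drawn, none breaks. As drawn, from left to right, this step is a ring closure of a C-imidoyl nitrile ylide to an imidazole. The remaining changes lie along the chain of atoms. C1-N9 drops to a single bond. C3-C1 rises to a double bond. C7-N4 is a triple bond on the left and a double bond in a drawing of the ring on the right.

What sits on or next to the reacting atoms? C7 carries the ethyl group and is bonded to N4, which has the formal plus charge. N9 carries the methyl group and is double-bonded to C1. C3 lies between N4 and C1, has the formal minus charge and bears one hydrogen, and C1 bears one hydrogen too. The product is a five-membered ring.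

Before we take up the questions on the board, a note on terms: the charges are IAO charges and the bond orders are of Wiberg's kind, in the IAO basis, at B3LYP-D3(BJ)/def2-SVP. How far apart are C7 and N9 at the saddle point? How much of the new bond exists there, and where do the other three bonds stand? Does charge shift on C7 or N9 on the way up? How high is the barrier, and where does the step end?

Now the transition state itself, a structure with a single imaginary frequency of 136i cm-1. The optimised structure has a C7-N9 distance of 2.59 Å at the transition state, and the path arrives at a C7-N9 distance of 1.38 Å at the product end of the path. How much bond is present at the saddle point? The structure carries a bond order of 0.19 for C7-N9 at the transition state, and C7-N9 has made 9% of its change in bond order. For the other three bonds, the calculation has a bond order of 1.19 for C3-C1, a bond order of 2.07 for C7-N4 and a bond order of 1.74 for C1-N9. This is an early transition state.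

What about the charge on the two ends of the new bond? The path starts with C7 with a charge of 0.02 e at the reactant end of the path and N9 with a charge of -0.31 e. The saddle point has C7 with a charge of 0.09 e at the transition state and N9 with a charge of -0.32 e.

That leaves the energies. Unless something else is named, barriers are counted from the reactant at its lowest located minimum and given in free energy (low modes after Grimme, 1 atm), in the gas phase, at ωB97M-V/def2-TZVP//B3LYP-D3(BJ)/def2-SVP. For the climb to the saddle point, the calculation gives a barrier of 1.9 kcal/mol in free energy (low modes after Grimme, 1 atm) above the reactant at its lowest located minimum at ωB97M-V/def2-TZVP//B3LYP-D3(BJ)/def2-SVP in the gas phase. And where does the step end? The path closes with a reaction energy that comes to -62.2 kcal/mol in free energy (low modes after Grimme, 1 atm) between the reactant and the product, each at its lowest located minimum at ωB97M-V/def2-TZVP//B3LYP-D3(BJ)/def2-SVP in the gas phase.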